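The bonds to be made in `C[C:7]#[N+:1][S-:2].COC(=O)[C:5]#[C:8]C(F)(F)F>>COC(=O)[c:5]1[c:7](C)[n:1][s:2][c:8]1C(F)(F)F` are C7-C5 and S2-C8, and the bonds that lose order are C7-N1 and C5-C8. As drawn, from left to right, this step is a 1,3-dipolar cycloaddition of a nitrile sulfide to an alkyne.

What is the nitrile sulfide? `C[C:7]#[N+:1][S-:2]` is an open chain of C7, N1 and S2. C7 carries a methyl group and is triply bonded to N1. N1 bears the formal positive charge. S2, at the other end of the chain, bears the formal negative charge and has N1 as its single neighbour.

What is the alkyne? In `COC(=O)[C:5]#[C:8]C(F)(F)F` the triple bond joins C5 and C8, and each of these carbons carries a substituent. C5 bears a methyl ester group through the carbonyl carbon, and C8 bears a trifluoromethyl group. Neither alkyne carbon bears hydrogen.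

Which end of the chain meets which end of the alkyne? As drawn, C7 bonds to C5, the carbon with the ester group, and S2 bonds to C8, the carbon with the trifluoromethyl group. The other pairing of the ends stands outside this step.

What is new in the product? `COC(=O)[c:5]1[c:7](C)[n:1][s:2][c:8]1C(F)(F)F` holds a five-membered ring of C5, C7, N1, S2 and C8, an isothiazole, closed by the two new bonds C7-C5 and S2-C8. Each substituent stays on its carbon. Drawn with alternating bonds, the ring has a double bond at C7-N1 and a double bond at C5-C8. The formal charges on N1 and S2 are gone, and the product is a neutral molecule.

Gas phase, electronic energies, barriers from the complex of the two partners; the geometries come from B3LYP-D3(BJ)/def2-SVP. The two molecules first bind to a complex that lies 8.8 kcal/mol below them at B3LYP-D3(BJ)/def2-SVP; the saddle point lies above that complex and 1.8 kcal/mol below the separated molecules: hence the barriers here count from the complex. One caution: in a basis of this size each partner borrows the other's basis functions once the two are close, which lowers the complex and the transition state by a few kcal/mol against the separated molecules (basis-set superposition).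

+1.5 kcal/mol: by so much this step's barrier moves from B3LYP-D3(BJ)/def2-SVP, 7.0 kcal/mol, to ωB97M-V/def2-TZVP, 8.5 kcal/mol. For that change the class's median is +2.1 kcal/mol over 363 steps computed alike; eight of ten lie between +0.8 kcal/mol and +3.1 kcal/mol; this step lies inside that span. The barrier at B3LYP-D3(BJ)/def2-SVP with the class's median added came within 1.3 kcal/mol of the barrier at ωB97M-V/def2-TZVP in eight of ten or more of these steps: allow for as much on a next step of the class. On this step itself 7.0 kcal/mol with the median added gives 9.1 kcal/mol, 0.6 kcal/mol from the 8.5 kcal/mol at ωB97M-V/def2-TZVP: within that allowance; without the median added the miss is 1.5 kcal/mol; this step is one of the 363 steps counted.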